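Which bonds change when the two molecules below combine, how high is the barrier of the step, and what margin goes with a further reaction of its class? The ring of atoms in which the bonds change is found in `CC(C)/[CH:5]=[S+:8]/[O-:9].c1cncc(C[C:3]#[CH:7])c1>>CC(C)[C@@H:5]1[S:8][O:9][C:3](Cc2cccnc2)=[CH:7]1`: at the saddle point the five reacting atoms C5, S8, O9, C3 and C7 form it. As drawn, from left to right, this step is a 1,3-dipolar cycloaddition of a sulfine (a thiocarbonyl oxide) to an alkyne. In the sulfine, C5 carries one hydrogen and an isopropyl group and is joined by a double bond to S8. S8 carries the formal positive charge and a single bond to O9, and O9 carries the formal negative charge. The chain of C5, S8 and O9 is the three-atom unit of the step. The alkyne is terminal: C7 carries one hydrogen, and C3 carries a methylene group, which links the triple bond to a pyridine ring. That ring has six members, and the carbon that bears the methylene group stands one ring carbon away from the ring nitrogen. The pyridine ring and the isopropyl group stand outside the reacting atoms. The two molecules join at both ends of the three-atom unit: C5 meets C7, the alkyne carbon with the hydrogen, and O9 meets C3, the alkyne carbon with the methylene group. C5-C7 forms, and O9-C3 forms. C5-S8, a double bond as drawn, drops to a single bond. C7-C3, a triple bond as drawn, drops to a double bond. The product is a new ring of five members, with sulfur and oxygen as neighbours and one carbon-carbon double bond. In it C5 is a drawn stereocentre that bears its hydrogen and the isopropyl group, C7 bears its hydrogen, C3 bears O9 and the methylene group with the pyridine ring, and S8 and O9 carry no formal charge. Counted from the separated molecules; in this class two molecules meet at the saddle point; all at B3LYP-D3(BJ)/def2-SVP, geometries and harmonic frequencies too, as ideal gases at 298.15 K and 1 atm each. Added here are the changes in zero-point energy and thermal enthalpy and the entropy term, which is minus the temperature times the change in entropy. This reaction's barrier: 9.7 kcal/mol in electronic energy, 22.9 kcal/mol in free energy; the correction is +13.2 kcal/mol. The entropy term alone comes to +12.7 kcal/mol: at the saddle point two molecules move as one unit, and free motion has turned into vibration. Four in five of 615 counted reactions of the class show a correction from +12.6 kcal/mol to +15.3 kcal/mol, median +13.8 kcal/mol; here it lies inside that range. Among these reactions a correction of +13.8 kcal/mol brought the electronic barrier to the one in free energy, within a margin of 1.5 kcal/mol, in at least four cases in five. For this reaction the sum is 23.5 kcal/mol, the computed barrier 22.9 kcal/mol: a gap of 0.6 kcal/mol, inside the margin. Oxidised sulfur needs a larger basis than def2-SVP. B3LYP-D3(BJ)/def2-SVP puts this step's electronic barrier too low: on the same geometries ωB97M-V/def2-TZVP gives 20.1 kcal/mol.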